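Student: When `[CH2-][N+]#Cc1ccc([N+](=O)[O-])cc1` meets `C#CC(F)(F)F`, how does the ring of the product get made, and how high is the barrier on the way?

Tutor: Let us take this slowly and begin with what the drawings tell us. In `O=[N+]([O-])c1ccc([C:7]#[N+:6][CH2-:9])cc1`, C7 sits on a benzene ring that carries a nitro group at the opposite position. C7 is drawn with a triple bond to N6, which bears a formal plus charge. N6 is joined to C9, a methylene end with a formal minus charge. So C7 and C9 are the two ends of a chain of three atoms. In `FC(F)(F)[C:3]#[CH:4]`, C3 carries the trifluoromethyl group, C4 carries one hydrogen, and a triple bond joins the two.

Now read the product, `O=[N+]([O-])c1ccc([C:7]2=[N:6][CH2:9][CH:4]=[C:3]2C(F)(F)F)cc1`, beside them. It has a five-membered ring that holds one nitrogen. C7-C3 is a new bond and C9-C4 is a new bond, so two bonds form. C7-N6 is drawn triple in the reactant and double in the product. C3-C4 is likewise drawn triple in the reactant and double in the product. The benzene ring stays on C7, and the trifluoromethyl group stays on C3.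

That leaves three things open. Where on the path does the transition state lie? How high is it? And do C7-C3 and C9-C4 change together or one after the other?

We need two conventions for what comes next. Throughout, the level is B3LYP-D3(BJ)/def2-SVP in the gas phase and the energies are given in electronic energy, unless something else is named; a barrier is counted from the complex of the two partners. Also, the bond orders are of Wiberg's kind, in the IAO basis.

Now follow the path from the reactant end, and keep your eye on two pairs of carbon atoms, C7 with C3 and C9 with C4. In the calculation, at 25% of the stretch of the path in which the bonds change the electronic energy at B3LYP-D3(BJ)/def2-SVP in the gas phase is 3.6 kcal/mol above the complex of the two partners, with C7-C3 at 2.49 Å (bond order 0.16), C9-C4 at 2.57 Å (0.17).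

Where, then, is the top of the climb? The transition state lies at 27% of the stretch of the path in which the bonds change, and judged by how far the bond changes have come, the transition state is early.

For its height, the calculation gives a barrier of 3.6 kcal/mol in electronic energy above the complex of the two partners at B3LYP-D3(BJ)/def2-SVP in the gas phase. Right beside it stands a barrier of 4.3 kcal/mol in electronic energy above the complex of the two partners at ωB97M-V/def2-TZVP//B3LYP-D3(BJ)/def2-SVP in the gas phase.

Which of the two new bonds has come further at that saddle point? At the transition state, C9-C4 and C7-C3 are about equally far along.

Now go on toward the product end, where the ring takes shape, and look at the same two pairs of atoms once more. Next on the path, at 76% of the stretch of the path in which the bonds change the electronic energy at B3LYP-D3(BJ)/def2-SVP in the gas phase is 42.2 kcal/mol below the complex of the two partners, with C7-C3 at 1.96 Å (bond order 0.78), C9-C4 at 1.74 Å (0.89).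

One question remains, and it concerns the whole stretch: where does each new bond reach its midpoint? C9-C4 is half changed at 50% of the stretch of the path in which the bonds change, and C7-C3 is half changed at 56% of that stretch. As for the overall shape of the change, along the path the bonds change in one stage.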